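In `C[C:8]([OH:5])([C:1]#N)C[C:7](=[O:4])O` the carbon C8 carries four different neighbours: a methyl group, the hydroxyl oxygen O5 with its hydrogen H5, the cyano carbon C1, and a methylene group. That methylene group leads on to C7, the carbon of a carboxylic acid, which is doubly bonded to O4 and singly bonded to a hydroxyl group of its own. The product `C[C:8](=[O:5])C[C:7](O)([OH:4])[C:1]#N` keeps the same carbon chain, but the cyano group now stands on C7 and the former H5 stands on O4. Written with labels, the step is `C[C:8](C[C:7](O)=[O:4])([C:1]#N)[OH:5]>>C[C:8](C[C:7](O)([OH:4])[C:1]#N)=[O:5]`.

The bonds that must change can be read off directly. C8-C1 breaks and C7-C1 forms, so the cyano group moves across the methylene bridge from one carbon to the other. O5-H5 breaks and O4-H5 forms, so the hydrogen passes from the alcohol oxygen to the carbonyl oxygen of the acid. C8-O5 rises to a double bond, which leaves a methyl ketone at C8. C7-O4 drops to a single bond, which leaves C7 with two hydroxyl groups beside the cyano group. At the saddle point the reacting atoms form a ring of six atoms.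

Four bonds are made or broken in this one step, and two others change their order. How high is the barrier of such a step, and how far does the number move when the energy of the same saddle point and minima is evaluated at another level? An energy needs a convention: barriers are counted from the minimum at the reactant end of the path; unless something else is named they are given in electronic energy, in the gas phase, at B3LYP-D3(BJ)/def2-SVP. For the geometry's own level the calculation gives a barrier of 53.3 kcal/mol in electronic energy above the minimum at the reactant end of the path at B3LYP-D3(BJ)/def2-SVP in the gas phase. The product side is described by a 16.2 kcal/mol reaction energy in electronic energy between the minima at the two ends of the path at B3LYP-D3(BJ)/def2-SVP in the gas phase.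

The nearest relative of this level leaves out the dispersion term, and there the calculation gives a barrier of 54.5 kcal/mol in electronic energy above the minimum at the reactant end of the path at B3LYP/def2-SVP//B3LYP-D3(BJ)/def2-SVP in the gas phase. The difference is a matter of that one term: at B3LYP-D3(BJ)/def2-SVP, in electronic energy, the D3(BJ) dispersion term lowers the barrier, counted from the minimum at the reactant end of the path, by 1.1 kcal/mol. The reaction energy then comes out as a 15.8 kcal/mol reaction energy in electronic energy between the minima at the two ends of the path at B3LYP/def2-SVP//B3LYP-D3(BJ)/def2-SVP in the gas phase.

What do the two levels with the triple-zeta basis set give? The calculation gives a barrier of 57.3 kcal/mol in electronic energy above the minimum at the reactant end of the path at M06-2X/def2-TZVP//B3LYP-D3(BJ)/def2-SVP in the gas phase, together with a 16.2 kcal/mol reaction energy in electronic energy between the minima at the two ends of the path at M06-2X/def2-TZVP//B3LYP-D3(BJ)/def2-SVP in the gas phase. Against the geometry's own level, going from B3LYP-D3(BJ)/def2-SVP to M06-2X/def2-TZVP//B3LYP-D3(BJ)/def2-SVP, in electronic energy in the gas phase, raises the barrier, counted from the minimum at the reactant end of the path, by 4.0 kcal/mol. The remaining level yields a barrier of 55.3 kcal/mol in electronic energy above the minimum at the reactant end of the path at ωB97M-V/def2-TZVP//B3LYP-D3(BJ)/def2-SVP in the gas phase, and for the two ends of the path a 16.2 kcal/mol reaction energy in electronic energy between the minima at the two ends of the path at ωB97M-V/def2-TZVP//B3LYP-D3(BJ)/def2-SVP in the gas phase. For the barrier, going from B3LYP-D3(BJ)/def2-SVP to ωB97M-V/def2-TZVP//B3LYP-D3(BJ)/def2-SVP, in electronic energy in the gas phase, raises the barrier, counted from the minimum at the reactant end of the path, by 2.0 kcal/mol.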